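How far does the barrier of this reaction depend on the calculation behind it?

Let us take it slowly, starting from the drawing: `O=C[C:4]#[N+:9][S-:5].CO[C:6]1=[CH:8]CCCC1=O>>CO[C@@:6]12C(=O)CCC[C@@H:8]1[S:5][N:9]=[C:4]2C=O`. In the molecule on the left, a formyl group sits on C4, at one end of the chain C4, N9, S5. C4 is triple-bonded to N9, which carries the formal plus charge, and S5 at the other end carries the formal minus charge. In the molecule on the right, C6 carries a methoxy group and stands next to the ketone carbon of a six-membered carbon ring. C6 is double-bonded to C8, and C8 carries one hydrogen and a ring methylene group.

The step drawn here, read from left to right, is a 1,3-dipolar cycloaddition of a nitrile sulfide to an alkene.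

Now follow the atoms. The two ends of the chain meet the two alkene carbons: C4, the carbon with the formyl group, pairs with C6, the carbon with the methoxy group, and S5 pairs with C8, the carbon with the hydrogen. So two bonds form, C4-C6 and S5-C8. C4-N9 drops to a double bond, and C6-C8 drops to a single bond. The formal charges on N9 and S5 are gone in the drawn product.

What is new in the product is a five-membered ring of C4, C6, C8, S5 and N9, fused to the six-membered carbon ring along C6-C8. C4 now bears the formyl group and its double bond to N9, C6 bears the methoxy group and C4, and C8 bears its hydrogen and S5.

Gas phase, electronic energies, barriers from the separated molecules; the geometries come from B3LYP-D3(BJ)/def2-SVP. 16.2 kcal/mol at B3LYP/def2-SVP, 3.8 kcal/mol at B3LYP-D3(BJ)/def2-SVP: this step's barrier moves by -12.4 kcal/mol between the two. The 453 steps of its class computed alike show -9.6 kcal/mol in the median for that change, eight of ten between -11.5 kcal/mol and -7.5 kcal/mol: this step lies under the lower end of that span. What to allow for on a next step of this class computed alike: 2.1 kcal/mol around the barrier at B3LYP/def2-SVP with the class's median added, as in eight of ten or more of these steps. Tried on this step: 6.6 kcal/mol expected, 3.8 kcal/mol found at B3LYP-D3(BJ)/def2-SVP: off by 2.8 kcal/mol, outside the allowance.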